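Look first at what hangs on the reacting atoms. In `CC(=O)[C:3]#[N+:4][O-:9]` an acetyl group sits on C3, and the chain runs on through N4 to O9, which carries the formal negative charge. In `O=C/[CH:1]=[CH:2]/c1ccco1` the double bond C2-C1 has a formyl group on C1 and a furyl ring on C2. What must happen? C3-C2 forms and O9-C1 forms, and you arrive at the ring of `CC(=O)[C:3]1=[N:4][O:9][C@@H:1](C=O)[C@@H:2]1c1ccco1`. At the transition state the reacting atoms make a ring of five.

How high would you put the climb with nothing but these drawings? The forecaster reasoned that the acetyl group makes the three-atom partner hungry for electrons. It thought that the alkene is only partly suited to that, since the formyl group pulls while the furyl ring pushes. The forecaster argued that the furyl-bearing carbon should attack C3, probably mistaking C2 for the alkene's nucleophilic end, which in this enal is C1. It expected some cost from taking the enal out of conjugation and from bringing the furyl ring near the acetyl group. For the reaction energy, the forecaster reasoned that two new sigma bonds are paid for with pi bonds only, so a strong release of energy should follow. It thought that lost conjugation and the new ring would trim that release.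

Before any energy, one convention: unless something else is named, an energy here is an electronic energy at ωB97M-V/def2-TZVP on geometries from B3LYP-D3(BJ)/def2-SVP in the gas phase, and a barrier is counted from the separated molecules. With that fixed, the saddle point stands at a barrier in electronic energy above the separated molecules at ωB97M-V/def2-TZVP//B3LYP-D3(BJ)/def2-SVP in the gas phase that comes to 13.8 kcal/mol. On the barrier, the blind forecast of 13.0 kcal/mol for the barrier in electronic energy above the separated molecules at ωB97M-V/def2-TZVP//B3LYP-D3(BJ)/def2-SVP in the gas phase was 0.8 kcal/mol too low, which counts as a hit. The other side of the step lies at a reaction energy in electronic energy between the separate, relaxed molecules of the two sides at ωB97M-V/def2-TZVP//B3LYP-D3(BJ)/def2-SVP in the gas phase that comes to -44.8 kcal/mol. The blind forecast of -43.0 kcal/mol for the reaction energy in electronic energy between the separate, relaxed molecules of the two sides at ωB97M-V/def2-TZVP//B3LYP-D3(BJ)/def2-SVP in the gas phase was 1.8 kcal/mol too high, which counts as a hit.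

Is that the one number you may call the barrier? Ask from where you count. The two molecules can meet in a complex, and from that zero you get a barrier in electronic energy above the complex of the two partners at ωB97M-V/def2-TZVP//B3LYP-D3(BJ)/def2-SVP in the gas phase that comes to 18.2 kcal/mol. At the level of the geometries themselves, counted from the complex of the two partners the barrier in electronic energy at B3LYP-D3(BJ)/def2-SVP in the gas phase is 6.9 kcal/mol higher than counted from the separated molecules. One caution: in a basis of this size each partner borrows the other's basis functions once the two are close, which lowers the complex and the transition state by a few kcal/mol against the separated molecules (basis-set superposition).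

Now hold the geometries and change the level. Side by side, keeping the structures of the saddle point and of the minima on both sides as B3LYP-D3(BJ)/def2-SVP gave them, the barrier in electronic energy above the separated molecules in the gas phase is 9.3 kcal/mol at B3LYP-D3(BJ)/def2-SVP, 12.7 kcal/mol at M06-2X/6-31G(d), 9.1 kcal/mol at PBE0-D3(BJ)/def2-SVP, 11.9 kcal/mol at ωB97X-D/def2-SVP and 13.8 kcal/mol at ωB97M-V/def2-TZVP. You can also take each shift on its own. To start, set against B3LYP-D3(BJ)/def2-SVP, PBE0-D3(BJ)/def2-SVP//B3LYP-D3(BJ)/def2-SVP moves the barrier, counted from the separated molecules, by 0.1 kcal/mol, which counts as about the same, both in electronic energy in the gas phase. Next, set against B3LYP-D3(BJ)/def2-SVP, ωB97X-D/def2-SVP//B3LYP-D3(BJ)/def2-SVP raises the barrier, counted from the separated molecules, by 2.7 kcal/mol, both in electronic energy in the gas phase. Finally, set against B3LYP-D3(BJ)/def2-SVP, M06-2X/6-31G(d)//B3LYP-D3(BJ)/def2-SVP raises the barrier, counted from the separated molecules, by 3.4 kcal/mol, both in electronic energy in the gas phase.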